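Student: In `C=[C:1]1[C-:5](O)[C@H:4](C)[N@H+:8]1N>>C=[C:1](/[C:5](O)=[CH:4]\C)[NH:8]N`, what has to happen to the bonds, and how high is the barrier of that step?

Tutor: N8-C4 has to break, and C5-C4 rises to a double bond. The class of this step gathers steps that start from one molecule, drawn from a public data set and recomputed at one level, in each of which, as here, a carbon-nitrogen bond breaks and a carbon-carbon single bond becomes a double bond. The sorting looks at the changing bonds and at which of them share an atom, at nothing beyond in the molecule; the members hold up to 10 non-hydrogen atoms.

Take the reactant as drawn. It is one molecule built on a four-membered ring of three carbons and one nitrogen, with the atoms in the order C1, C5, C4, N8. C5 and N8 stand across the ring from each other, with C1 and C4 between them, and these two atoms hold the formal charges: minus on C5, plus on N8. The molecule as a whole is neutral. Count the neighbours to see where the charges come from. N8 has four bonds: to C1, to C4, to one hydrogen and to an amino group. C5 has three: to C1, to C4 and to a hydroxyl group. C4 bears one hydrogen and a methyl group, and C1 bears an exocyclic methylene group.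

When N8-C4 breaks, the ring opens, and the product is an open chain with no formal charge on any atom. New in it is the double bond between C5 and C4, which joins the hydroxyl-bearing carbon to the methyl-bearing one. N8 is now a neutral nitrogen bonded to C1 as its only carbon.

Both barriers count from the minimum at the reactant end of the path, at B3LYP-D3(BJ)/def2-SVP, with geometries and harmonic frequencies of that level, as an ideal gas at 298.15 K and 1 atm; in this class one molecule passes through the saddle point. To reach a free energy of activation the electronic barrier is corrected for zero-point energy, for thermal enthalpy and, through minus the temperature times its change, for entropy. For this step the calculation gives 11.6 kcal/mol in electronic energy and 11.0 kcal/mol in free energy: its correction is -0.6 kcal/mol. 74 steps of the class are counted: their median correction is -1.0 kcal/mol, and four of five run from -1.6 kcal/mol to -0.5 kcal/mol; this step's correction lies inside that range. Taking 1.0 kcal/mol off the electronic barrier of each of these steps gave the one in free energy to within 0.6 kcal/mol in at least four cases in five: the margin to keep. 11.6 kcal/mol less 1.0 kcal/mol leaves 10.6 kcal/mol; computed: 11.0 kcal/mol; the gap, 0.4 kcal/mol, lies inside the margin.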